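The question: how high is the barrier of the step `[CH3:5][OH:6].CC(C)(C)[C:3](C(F)(F)F)=[O:7]>>[CH2:5]=[O:6].CC(C)(C)[C@H:3](C(F)(F)F)[OH:7]`, and how does its value vary with the kind of energy quoted?

In the ketone `CC(C)(C)[C:3](=[O:7])C(F)(F)F`, the carbonyl carbon C3 carries a tert-butyl group and a trifluoromethyl group and is double-bonded to O7. In the alcohol `[CH3:5][OH:6]`, the carbon C5 carries three hydrogens, H5 among them, and the hydroxyl oxygen O6, which bears H6. The drawing shows no metal and no base. H5 passes from C5 to C3 and H6 passes from O6 to O7, so H5-C5 and O6-H6 break while H5-C3 and H6-O7 form. C5-O6 rises to a double bond and C3-O7 drops to a single bond.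

As drawn, from left to right, this step is an uncatalysed transfer of two hydrogens from an alcohol to a carbonyl group.

The forecaster reasoned that the trifluoromethyl group would make C3 an excellent hydride acceptor, and that this would lower the barrier. It thought that methanol would be a poor hydride donor, and that this would raise the barrier. The forecaster judged that the lack of any metal or base would make the step hard, and that the activated carbonyl would ease it. For the energy of reaction, it reasoned that turning the trifluoromethyl ketone into its alcohol would be favourable, and that turning methanol into formaldehyde would be costly. It concluded that the two would nearly cancel, with the reaction ending on the downhill side.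

The setting, unless another is named: electronic energy, ωB97M-V/def2-TZVP//B3LYP-D3(BJ)/def2-SVP, the gas phase, with a barrier measured from the separated molecules.

The calculation gives a 27.8 kcal/mol barrier at ωB97M-V/def2-TZVP//B3LYP-D3(BJ)/def2-SVP in the gas phase, in electronic energy, above the separated molecules. The blind forecast of 36.0 kcal/mol for the barrier in electronic energy above the separated molecules at ωB97M-V/def2-TZVP//B3LYP-D3(BJ)/def2-SVP in the gas phase proved 8.2 kcal/mol too high.

Zero-point energy comes next, and with it the step has a 25.3 kcal/mol barrier at ωB97M-V/def2-TZVP//B3LYP-D3(BJ)/def2-SVP in the gas phase, in electronic energy with zero-point energy, above the separated molecules. Enthalpy brings a 24.1 kcal/mol barrier at ωB97M-V/def2-TZVP//B3LYP-D3(BJ)/def2-SVP in the gas phase, in enthalpy, above the separated molecules. Free energy, with every vibration still harmonic, yields a 37.5 kcal/mol barrier at ωB97M-V/def2-TZVP//B3LYP-D3(BJ)/def2-SVP in the gas phase, in free energy (harmonic, 1 atm), above the separated molecules.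

The treatment of low modes after Grimme gives each vibration an entropy between that of a harmonic oscillator and that of a free rotor, closer to the rotor the softer the vibration, while zero-point energy and enthalpy stay harmonic. Applied to the free energy, that treatment leads to a 37.9 kcal/mol barrier at ωB97M-V/def2-TZVP//B3LYP-D3(BJ)/def2-SVP in the gas phase, in free energy (low modes after Grimme, 1 atm), above the separated molecules.

The standard state remains as the last choice, and the two free energies on that footing are a 35.6 kcal/mol barrier at ωB97M-V/def2-TZVP//B3LYP-D3(BJ)/def2-SVP in the gas phase, in free energy (harmonic, 1 M), above the separated molecules and a 36.0 kcal/mol barrier at ωB97M-V/def2-TZVP//B3LYP-D3(BJ)/def2-SVP in the gas phase, in free energy (low modes after Grimme, 1 M), above the separated molecules.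

What remains is where the step leads. The path has a -1.1 kcal/mol reaction energy at ωB97M-V/def2-TZVP//B3LYP-D3(BJ)/def2-SVP in the gas phase, in electronic energy, between the minima at the two ends of the path. The geometry method gives a -0.3 kcal/mol reaction energy at B3LYP-D3(BJ)/def2-SVP in the gas phase, in electronic energy, between the minima at the two ends of the path. The two sides show a 0.4 kcal/mol reaction energy at ωB97M-V/def2-TZVP//B3LYP-D3(BJ)/def2-SVP in the gas phase, in electronic energy, between the separate, relaxed molecules of the two sides. On the balance of the two sides, the blind forecast of -4.0 kcal/mol for the reaction energy in electronic energy between the separate, relaxed molecules of the two sides at ωB97M-V/def2-TZVP//B3LYP-D3(BJ)/def2-SVP in the gas phase proved 4.4 kcal/mol too low.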